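`C[C:7](C)=[S+:6][O-:2].C[C:3]#[C:5]c1ccc(Cl)cc1`

In the sulfine, C7 carries two methyl groups and a double bond to S6, and S6 carries O2; in the alkyne, C3 carries a methyl group and C5 a para-chlorophenyl group: `C[C:7](C)=[S+:6][O-:2].C[C:3]#[C:5]c1ccc(Cl)cc1>>C[C:7]1(C)[S:6][O:2][C:5](c2ccc(Cl)cc2)=[C:3]1C`. As drawn, from left to right, this step is a 1,3-dipolar cycloaddition of a sulfine (a thiocarbonyl oxide) to an alkyne. The left side holds two molecules. One is the sulfine `C[C:7](C)=[S+:6][O-:2]`, drawn with a formal positive charge on S6 and a formal negative charge on O2. The other is the alkyne `C[C:3]#[C:5]c1ccc(Cl)cc1`, in which C3 and C5 share a triple bond and neither carbon bears a hydrogen; the chlorine stands on the benzene ring opposite the point of attachment to C5. The right side is a single molecule, `C[C:3]1=[C:5](c2ccc(Cl)cc2)[O:2][S:6][C:7]1(C)C`, which holds every atom of both reactants, bears no formal charges and contains a five-membered ring with sulfur and oxygen bonded to each other. Two bonds form. The new bond C7-C3 joins the sulfine carbon to the alkyne carbon that bears the methyl group. The new bond O2-C5 joins the sulfine oxygen to the alkyne carbon that bears the aryl group. C7-S6 drops to a single bond, which leaves C7 with four single bonds. C3-C5 drops to a double bond, and it is the one double bond of the new ring.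
By reaction energy is meant the difference between the separate, relaxed molecules of the two sides; only the level of the energy changes: the geometries are those of B3LYP-D3(BJ)/def2-SVP; the comparison is of electronic energies in the gas phase. For this step the calculation gives a reaction energy of -54.5 kcal/mol at B3LYP-D3(BJ)/def2-SVP and of -36.4 kcal/mol at B3LYP-D3(BJ)/def2-TZVP; the shift is +18.1 kcal/mol. For this class (679 counted steps), the shift has a median of +19.0 kcal/mol, eight of ten from +17.7 kcal/mol to +20.7 kcal/mol; this step is among those counted and lies inside that span. Given a further step of the class, add 19.0 kcal/mol to its reaction energy at B3LYP-D3(BJ)/def2-SVP to estimate the one at B3LYP-D3(BJ)/def2-TZVP, give or take 1.7 kcal/mol, that span's farthest reach from its median; such a margin covers the move from one level to the other and says nothing of the error left at the second. Worked on this step, -54.5 kcal/mol plus 19.0 kcal/mol makes -35.5 kcal/mol; at B3LYP-D3(BJ)/def2-TZVP the calculation gives -36.4 kcal/mol; 0.9 kcal/mol apart, inside the margin.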